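`C1C[N+:6]([O-:8])=[CH:2]C1.C[C:1](C)=[CH:3][N+](=O)[O-]`

Five atoms make up the ring in which the bonds change: C2, N6 and O8 in the one molecule, `C1C[N+:6]([O-:8])=[CH:2]C1`, and C1 and C3 in the other, `C[C:1](C)=[CH:3][N+](=O)[O-]`. The reaction as drawn is `C1C[N+:6]([O-:8])=[CH:2]C1.C[C:1](C)=[CH:3][N+](=O)[O-]>>C[C:1]1(C)[C@H:2]2CCC[N:6]2[O:8][C@@H:3]1[N+](=O)[O-]`. As drawn, from left to right, this step is a 1,3-dipolar cycloaddition of a nitrone to an alkene.

Read the left side atom by atom. C2 carries one hydrogen and a double bond to N6; N6 carries the formal positive charge and O8 the formal negative one. N6 and C2 also belong to a ring of five members, closed by three methylene groups. C1 carries two methyl groups, C3 carries one hydrogen and the nitro group, and a double bond joins C1 to C3.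

On the right side C1 holds its two methyl groups and is bonded to C2 and C3, while C3 holds its hydrogen and nitro group and is bonded to C1 and O8. Two bonds form, C2-C1 and O8-C3. C2-N6 drops to a single bond, and C1-C3 drops to a single bond. The new ring of C1, C2, N6, O8 and C3 shares the bond C2-N6 with the old one. The step runs through the exo transition state.

Two conventions come in with the first energy. Unless the sentence names something else, read every energy as electronic energy at B3LYP-D3(BJ)/def2-SVP in the gas phase and every barrier as measured from the complex of the two partners. The bond orders are of Wiberg's kind, in the IAO basis. The distances to watch are C2-C1 and O8-C3: at 1% of the stretch of the path in which the bonds change, the electronic energy at B3LYP-D3(BJ)/def2-SVP in the gas phase is 5.1 kcal/mol above the complex of the two partners, with C2-C1 at 2.64 Å (bond order 0.07), O8-C3 at 2.51 Å (0.06).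

Where on the stretch does the transition state lie? The transition state comes at 47% of the stretch of the path in which the bonds change. And how high is it? The calculation gives a 16.7 kcal/mol barrier in electronic energy above the complex of the two partners at B3LYP-D3(BJ)/def2-SVP in the gas phase. Next to it stands a 19.8 kcal/mol barrier in electronic energy above the complex of the two partners at ωB97M-V/def2-TZVP//B3LYP-D3(BJ)/def2-SVP in the gas phase.

Do C2-C1 and O8-C3 change together or one after the other? Along the path C2-C1 changes before O8-C3. C2-C1 reaches half of its change at 45% of the stretch of the path in which the bonds change, and O8-C3 reaches half of its change at 65% of that stretch. The path has a single stage.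

Which of the two new bonds has come further at the transition state? C2-C1 is further along than O8-C3 at the transition state. How far have the two forming bonds come at that point? At the transition state the two forming bonds stand, on average, at 42% of their change in bond order; under 40% counts as early and over 60% as late, so it is central; the per cent of the stretch measures something else, the place on the way.

Once again the eye goes to C2-C1 and O8-C3: at 50% of the stretch of the path in which the bonds change, the electronic energy at B3LYP-D3(BJ)/def2-SVP in the gas phase is 16.6 kcal/mol above the complex of the two partners, with C2-C1 at 1.92 Å (bond order 0.58), O8-C3 at 2.13 Å (0.37). The point at 50% of that stretch is not the path's end: its energy stands 33.8 kcal/mol above the minimum at the product end of the path. The step carries a reaction energy that comes to -17.2 kcal/mol in electronic energy between the minima at the two ends of the path at B3LYP-D3(BJ)/def2-SVP in the gas phase.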